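We start from the groups as drawn, and here is the step on the board: `COC(=O)[C:5](/[CH:4]=[N:2]/c1ccco1)=[N+:9]=[N-:8]>>COC(=O)[c:5]1[cH:4][n:2](-c2ccco2)[n:8][n:9]1`. C5 carries the ester group and the diazo unit, whose terminal nitrogen is N8. C4 is the imine carbon next door, and N2, the imine nitrogen, carries the furan ring. The step drawn here, read from left to right, is a ring closure of an alpha-diazoimine to a 1,2,3-triazole. The product has a five-membered ring. We trace it as C5, C4, N2, N8 and N9. N2-N8 is the new bond, C4-C5 gains double-bond character, and nothing breaks as drawn.

What should we look for from the structures alone? The forecaster reasoned that the ester group on C5 would damp the diazo unit and lift the barrier. It reasoned that the furan ring would draw lone-pair density from N2 and weaken it as a donor toward N8. The forecaster expected a barrier somewhat above that of a bare diazoimine. The forecaster expected a clearly exothermic outcome, driven by the new aromatic ring.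

Now we need a height for the climb. Unless something else is named, an energy here is an electronic energy at ωB97M-V/def2-TZVP on geometries from B3LYP-D3(BJ)/def2-SVP in the gas phase, and a barrier is counted from the reactant at its lowest located minimum. The calculation places the saddle point at a barrier of 11.2 kcal/mol in electronic energy above the reactant at its lowest located minimum at ωB97M-V/def2-TZVP//B3LYP-D3(BJ)/def2-SVP in the gas phase. On that climb, the blind forecast of 16.0 kcal/mol for the barrier in electronic energy above the reactant at its lowest located minimum at ωB97M-V/def2-TZVP//B3LYP-D3(BJ)/def2-SVP in the gas phase came out 4.8 kcal/mol too high.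

We now walk through the kinds of energy for this same saddle point. With the zero-point term we reach a barrier of 11.0 kcal/mol in electronic energy with zero-point energy above the reactant at its lowest located minimum at ωB97M-V/def2-TZVP//B3LYP-D3(BJ)/def2-SVP in the gas phase. Enthalpy comes next, with a barrier of 10.3 kcal/mol in enthalpy above the reactant at its lowest located minimum at ωB97M-V/def2-TZVP//B3LYP-D3(BJ)/def2-SVP in the gas phase. The free energy of activation is the free-energy difference between the saddle point and the reactant, the quantity that enters a rate equation. In the harmonic treatment we find a barrier of 11.7 kcal/mol in free energy (harmonic, 1 atm) above the reactant at its lowest located minimum at ωB97M-V/def2-TZVP//B3LYP-D3(BJ)/def2-SVP in the gas phase. Moving to the other standard state, we have a barrier of 11.7 kcal/mol in free energy (harmonic, 1 M) above the reactant at its lowest located minimum at ωB97M-V/def2-TZVP//B3LYP-D3(BJ)/def2-SVP in the gas phase. With the low modes treated differently, we get a barrier of 11.6 kcal/mol in free energy (low modes after Grimme, 1 atm) above the reactant at its lowest located minimum at ωB97M-V/def2-TZVP//B3LYP-D3(BJ)/def2-SVP in the gas phase. That treatment at the other standard state has a barrier of 11.6 kcal/mol in free energy (low modes after Grimme, 1 M) above the reactant at its lowest located minimum at ωB97M-V/def2-TZVP//B3LYP-D3(BJ)/def2-SVP in the gas phase.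

Now we hold the geometries fixed and swap the method. With the saddle point and the minima on both sides kept as optimised at B3LYP-D3(BJ)/def2-SVP, the barrier in electronic energy above the reactant at its lowest located minimum in the gas phase comes to 9.6 kcal/mol at B3LYP-D3(BJ)/def2-SVP, 10.4 kcal/mol at B3LYP-D3(BJ)/def2-TZVP, 9.5 kcal/mol at PBE0-D3(BJ)/def2-SVP, 9.8 kcal/mol at PBE0-D3(BJ)/def2-TZVP and 11.2 kcal/mol at ωB97M-V/def2-TZVP. We can take the shifts one by one. Set against B3LYP-D3(BJ)/def2-SVP, B3LYP-D3(BJ)/def2-TZVP//B3LYP-D3(BJ)/def2-SVP moves the barrier, counted from the reactant at its lowest located minimum, by 0.9 kcal/mol, which counts as about the same, both in electronic energy in the gas phase. Next, set against B3LYP-D3(BJ)/def2-SVP, PBE0-D3(BJ)/def2-SVP//B3LYP-D3(BJ)/def2-SVP moves the barrier, counted from the reactant at its lowest located minimum, by 0.1 kcal/mol, which counts as about the same, both in electronic energy in the gas phase. Then, set against B3LYP-D3(BJ)/def2-SVP, PBE0-D3(BJ)/def2-TZVP//B3LYP-D3(BJ)/def2-SVP moves the barrier, counted from the reactant at its lowest located minimum, by 0.2 kcal/mol, which counts as about the same, both in electronic energy in the gas phase.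

Where does the step lead? The path ends with a reaction energy of -13.1 kcal/mol in electronic energy between the minima at the two ends of the path at ωB97M-V/def2-TZVP//B3LYP-D3(BJ)/def2-SVP in the gas phase. We also have a reaction energy of -13.1 kcal/mol in electronic energy between the separate, relaxed molecules of the two sides at ωB97M-V/def2-TZVP//B3LYP-D3(BJ)/def2-SVP in the gas phase. The calculation further holds a reaction energy of -6.8 kcal/mol in electronic energy between the minima at the two ends of the path at B3LYP-D3(BJ)/def2-SVP in the gas phase. The blind forecast of -33.0 kcal/mol for the reaction energy in electronic energy between the separate, relaxed molecules of the two sides at ωB97M-V/def2-TZVP//B3LYP-D3(BJ)/def2-SVP in the gas phase came out 19.9 kcal/mol too low.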